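Look at `CC(=O)[N-:1][N+:4](C)=[CH2:2].COC(=O)O[CH:9]=[CH2:5]>>COC(=O)O[C@H:9]1[N:1](C(C)=O)[N:4](C)[CH2:2][CH2:5]1` and ask which bonds have to be made and which broken; the labels name C2-C5 and N1-C9 as the two to make. The step drawn here, read from left to right, is a 1,3-dipolar cycloaddition of an azomethine imine to an alkene. What are the two partners on the left? One is an open-chain dipole: N1 carries a formal negative charge and an acetyl group, N4 carries a formal positive charge and a methyl group, and N4 is double-bonded to C2, a methylene carbon. The other is methyl vinyl carbonate, where C5 is the methylene end of the double bond and C9, its other end, carries one hydrogen and the oxygen of the methoxycarbonyloxy group. And what do you find on the right? You find one molecule, a saturated ring of five atoms with two neighbouring nitrogens. Is any bond lost outright? None is: C2-N4 drops to a single bond, and C5-C9 drops to a single bond. The formal charges are gone from N1 and N4, and each of these nitrogens now has three single bonds. C9 is drawn as a stereocentre, bearing its hydrogen, the carbonate oxygen, N1 and C5. One set of geometries, optimised at B3LYP-D3(BJ)/def2-SVP, serves both levels; the comparison is of electronic energies in the gas phase; a reaction energy is the difference between the separate, relaxed molecules of the two sides. At M06-2X/def2-TZVP this step's reaction energy is -48.6 kcal/mol; at ωB97M-V/def2-TZVP it is -51.5 kcal/mol: a shift of -2.9 kcal/mol. Among the 238 steps counted for this class, shifts run from -3.4 kcal/mol to -2.3 kcal/mol in eight cases of ten, with a median of -2.9 kcal/mol; this step, one of those counted, lies inside that span. For a further step in this class, the class's rule gives its reaction energy at ωB97M-V/def2-TZVP as the one at M06-2X/def2-TZVP less 2.9 kcal/mol, usually to within 0.6 kcal/mol, that span's farthest reach from its median; what the margin covers is the shift's spread among the counted steps, not the error of either level. On this step -48.6 kcal/mol less 2.9 kcal/mol gives -51.5 kcal/mol, which is the value computed at ωB97M-V/def2-TZVP to the tenth.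

How often such an estimate holds was counted on some computed cases of the class; for further cases it may hold less often.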